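The cyclopropyl member is drawn as `[cH:5]1[cH:1][n:8][n:4][cH:2][n:11]1.C1CC1[CH:9]=[CH2:10]>>C1CC1[C@H:9]1[C@H:2]2[N:4]=[N:8][C@H:1]([CH:5]=[N:11]2)[CH2:10]1`, and the hydrogen member as `[cH:5]1[cH:1][n:8][n:4][cH:2][n:11]1.[CH2:10]=[CH2:9]>>[CH:5]1=[N:11][C@@H:2]2[N:4]=[N:8][C@H:1]1[CH2:10][CH2:9]2`.

Each of the two reactions drawn here, read from left to right, is a Diels-Alder reaction of an azine with an alkene or allene.

The single change between the two structures is the group on C9: a cyclopropyl group in the cyclopropyl member, a hydrogen atom in the hydrogen member. The azine is the same in both, a six-membered aromatic ring of C5, C1, N8, N4, C2 and N11, with three nitrogen atoms, two of them adjacent. Its partner is an alkene, C10 and C9, with two hydrogens on C10 in both members: ethene in the hydrogen member, its cyclopropyl derivative in the cyclopropyl member.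

Two bonds form in both reactions, C1-C10 and C2-C9, and no bond breaks as drawn. C10-C9 drops to a single bond. In the ring, N8-N4 and C5-N11 each rise to a double bond, while C1-N8, N4-C2, C5-C1 and C2-N11 each drop to a single bond. The varied group sits on C9, one of the two atoms of the new bond C2-C9.

Each product is bicyclic, with bridgeheads C1 and C2 linked by three two-atom bridges: N8 and N4, C5 and N11, C10 and C9. The three-membered ring of the cyclopropyl group stays intact on C9 in the cyclopropyl member's product.

Electronic energy and the level B3LYP-D3(BJ)/def2-SVP apply to every barrier here; no lower barrier is named where the two lie within 1.0 kcal/mol; the zero of both barriers is the separated molecules; the energies in both media rest on the geometries optimised in the gas phase.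

The cyclopropyl member's barrier stands at 16.2 kcal/mol and the hydrogen member's at 14.9 kcal/mol in the gas phase, a gap of 1.3 kcal/mol with the hydrogen member as the lower.

In a conductor-like polarizable continuum model of toluene the barrier is 16.2 kcal/mol for the cyclopropyl member and 14.9 kcal/mol for the hydrogen member; the gap is 1.3 kcal/mol, and the lower barrier is the hydrogen member's.

Between the gas phase and the conductor-like model of toluene the two barriers move by 0.0 kcal/mol (the cyclopropyl member) and 0.0 kcal/mol (the hydrogen member); the gap, the hydrogen member's barrier less the cyclopropyl member's, stays at -1.3 kcal/mol: unchanged to the tenth.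

Over 406 counted pairs, made of 314 reactions of this class, the sizes of the moves have these medians: 0.5 kcal/mol for a barrier, 0.3 kcal/mol for a gap; for eight of ten gaps the move is 0.7 kcal/mol or less; the order that is called in the gas phase, in 254 pairs, stands in the conductor-like model of toluene in 222, is turned round in none and is too close to call in 32; this pair is one of those counted.

Where a further pair of the class comes in, the gap in the conductor-like model of toluene is usually found within 0.7 kcal/mol of the gap in the gas phase; a single barrier moves further, though by less than twice as much: 0.5 kcal/mol in the median against 0.3 kcal/mol; these numbers are on the change of medium alone, not on how true the continuum model is.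

Worked on this pair: a move of 0.0 kcal/mol, within the allowance of 0.7 kcal/mol; the hydrogen member has the lower barrier in the gas phase and in the conductor-like model of toluene alike: the order holds.

How often such an estimate holds was counted on some computed cases of the class; for further cases it may hold less often.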